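`CO[c:9]1o[cH:4][cH:7][cH:6]1.Fc1cc(F)cc([CH:8]=[O:1])c1`

The question is how high the barrier of this step stands, counted from which starting point and at which level.

C9 carries a methoxy group and is bonded to the ring oxygen, which also joins C4, a ring carbon bearing hydrogen. C8 is the aldehyde carbon, double-bonded to O1 and attached to a phenyl ring with two fluorines. As drawn, the step is `CO[c:9]1o[cH:4][cH:7][cH:6]1.Fc1cc(F)cc([CH:8]=[O:1])c1>>CO[C@@:9]12O[C@@H:4]([CH:7]=[CH:6]1)[C@H:8](c1cc(F)cc(F)c1)[O:1]2`. The step drawn here, read from left to right, is a hetero-Diels-Alder reaction of a diene with a heterodienophile. Two bonds form, C4-C8 and C9-O1, and the reacting atoms make a ring of six atoms in the exo transition state. C8-O1 drops to a single bond, C4-C7 and C6-C9 drop to single bonds, and C7-C6 gains double-bond character.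

The forecaster reasoned that the methoxy group would make C4 the nucleophilic end and that the fluorines would make C8 a keener electrophile. It expected that polarity to lower the barrier against a plain furan. The forecaster argued that the lost ring stabilisation and a weak carbonyl partner would push back against that. For the energy of the whole step, the forecaster reasoned that a carbonyl double bond and the intact ring would be traded for two new single bonds. It expected the oxygens on C9 to help the product and the step to run downhill from the separated molecules.

To put a height on the step, the level is ωB97M-V/def2-TZVP//B3LYP-D3(BJ)/def2-SVP in the gas phase, the energies are given in electronic energy and a barrier is counted from the separated molecules, unless something else is named. The calculation gives a 14.8 kcal/mol barrier above the separated molecules, in electronic energy at ωB97M-V/def2-TZVP//B3LYP-D3(BJ)/def2-SVP in the gas phase. The blind forecast of 22.0 kcal/mol for the barrier in electronic energy above the separated molecules at ωB97M-V/def2-TZVP//B3LYP-D3(BJ)/def2-SVP in the gas phase lies 7.2 kcal/mol over the calculated value.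

A second starting point is the complex of the two partners. That zero yields a 19.3 kcal/mol barrier above the complex of the two partners, in electronic energy at ωB97M-V/def2-TZVP//B3LYP-D3(BJ)/def2-SVP in the gas phase. Counted from the complex of the two partners the barrier in electronic energy at B3LYP-D3(BJ)/def2-SVP in the gas phase is 7.0 kcal/mol higher than counted from the separated molecules. One caution: in a basis of this size each partner borrows the other's basis functions once the two are close, which lowers the complex and the transition state by a few kcal/mol against the separated molecules (basis-set superposition).

The structures can also be kept while the level changes. One set of structures, the saddle point and the minima on both sides as optimised at B3LYP-D3(BJ)/def2-SVP, gives a barrier in electronic energy above the separated molecules in the gas phase of 14.2 kcal/mol at B3LYP-D3(BJ)/def2-SVP, 15.8 kcal/mol at ωB97X-D/6-311+G(d,p), 15.0 kcal/mol at ωB97X-D/def2-SVP and 14.8 kcal/mol at ωB97M-V/def2-TZVP. In one comparison, set against B3LYP-D3(BJ)/def2-SVP, ωB97X-D/6-311+G(d,p)//B3LYP-D3(BJ)/def2-SVP raises the barrier, counted from the separated molecules, by 1.6 kcal/mol; both barriers are in electronic energy in the gas phase. In a second comparison, set against B3LYP-D3(BJ)/def2-SVP, ωB97X-D/def2-SVP//B3LYP-D3(BJ)/def2-SVP moves the barrier, counted from the separated molecules, by 0.8 kcal/mol: the two values count as about the same; both barriers are in electronic energy in the gas phase.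

Where the step leads comes last. The two sides show a reaction energy that comes to -4.7 kcal/mol between the separate, relaxed molecules of the two sides, in electronic energy at ωB97M-V/def2-TZVP//B3LYP-D3(BJ)/def2-SVP in the gas phase. The blind forecast of -7.0 kcal/mol for the reaction energy in electronic energy between the separate, relaxed molecules of the two sides at ωB97M-V/def2-TZVP//B3LYP-D3(BJ)/def2-SVP in the gas phase lies 2.3 kcal/mol under the calculated value. The path shows a reaction energy that comes to -0.3 kcal/mol between the minima at the two ends of the path, in electronic energy at ωB97M-V/def2-TZVP//B3LYP-D3(BJ)/def2-SVP in the gas phase. The same path also carries a reaction energy that comes to 8.1 kcal/mol between the minima at the two ends of the path, in electronic energy at B3LYP-D3(BJ)/def2-SVP in the gas phase.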